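`CC[C@:2]1(F)[CH:3]=[CH:8][C:6]1=O`

The reactant is a four-membered ring. C2 carries a fluorine and an ethyl group, and it is bonded to both C3 and C6. C6 bears the carbonyl oxygen. C3 and C8 each hold one hydrogen and share the ring double bond.

What must change? The step is drawn as `CC[C@:2]1(F)[CH:3]=[CH:8][C:6]1=O>>CC/[C:2](F)=[CH:3]\[CH:8]=[C:6]=O`. The C2-C6 bond breaks. C3-C8 drops to a single bond, while C2-C3 and C6-C8 each rise to a double bond.

The step drawn here, read from left to right, is an electrocyclic ring opening of a cyclobutenone to a vinylketene.

How should the groups on C2 affect the climb? The forecaster reasoned that the fluorine lone pairs would favour outward rotation. It reasoned that the ethyl group would then turn inward at a minor cost. One would expect a barrier somewhat below that of a plain cyclobutenone.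

What should the balance of the step be? The forecaster argued that opening the ring and gaining conjugation would be roughly cancelled by the cost of forming the ketene. It expected the product to lie above the reactant.

Now for the energies. Barriers are counted from the reactant at its lowest located minimum; unless something else is named they are given in electronic energy, in the gas phase, at ωB97M-V/def2-TZVP//B3LYP-D3(BJ)/def2-SVP.

How high is the barrier? The calculation finds a barrier of 28.7 kcal/mol in electronic energy above the reactant at its lowest located minimum at ωB97M-V/def2-TZVP//B3LYP-D3(BJ)/def2-SVP in the gas phase. The blind forecast of 27.0 kcal/mol for the barrier in electronic energy above the reactant at its lowest located minimum at ωB97M-V/def2-TZVP//B3LYP-D3(BJ)/def2-SVP in the gas phase came out 1.7 kcal/mol too low, which counts as a hit.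

What does the kind of energy do to that figure? Zero-point energy is the vibrational energy that a molecule keeps even in its lowest vibrational state. With this term included, the climb comes out as a barrier of 27.1 kcal/mol in electronic energy with zero-point energy above the reactant at its lowest located minimum at ωB97M-V/def2-TZVP//B3LYP-D3(BJ)/def2-SVP in the gas phase. Enthalpy comes next, with a barrier of 27.1 kcal/mol in enthalpy above the reactant at its lowest located minimum at ωB97M-V/def2-TZVP//B3LYP-D3(BJ)/def2-SVP in the gas phase. The harmonic treatment of free energy yields a barrier of 26.9 kcal/mol in free energy (harmonic, 1 atm) above the reactant at its lowest located minimum at ωB97M-V/def2-TZVP//B3LYP-D3(BJ)/def2-SVP in the gas phase. Treating the low modes after Grimme yields a barrier of 27.0 kcal/mol in free energy (low modes after Grimme, 1 atm) above the reactant at its lowest located minimum at ωB97M-V/def2-TZVP//B3LYP-D3(BJ)/def2-SVP in the gas phase. The other standard state brings a barrier of 27.0 kcal/mol in free energy (low modes after Grimme, 1 M) above the reactant at its lowest located minimum at ωB97M-V/def2-TZVP//B3LYP-D3(BJ)/def2-SVP in the gas phase.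

From where is the climb counted? The minimum at the reactant end of the path is a starting point of its own, and from it the saddle point stands at a barrier of 28.5 kcal/mol in electronic energy above the minimum at the reactant end of the path at ωB97M-V/def2-TZVP//B3LYP-D3(BJ)/def2-SVP in the gas phase.

Where does the step lead? The ring opening ends with a reaction energy of -2.9 kcal/mol in electronic energy between the separate, relaxed molecules of the two sides at ωB97M-V/def2-TZVP//B3LYP-D3(BJ)/def2-SVP in the gas phase. The blind forecast of 6.0 kcal/mol for the reaction energy in electronic energy between the separate, relaxed molecules of the two sides at ωB97M-V/def2-TZVP//B3LYP-D3(BJ)/def2-SVP in the gas phase came out 8.9 kcal/mol too high. The path itself shows a reaction energy of -1.7 kcal/mol in electronic energy between the minima at the two ends of the path at ωB97M-V/def2-TZVP//B3LYP-D3(BJ)/def2-SVP in the gas phase. The optimised structures give a reaction energy of -5.9 kcal/mol in electronic energy between the minima at the two ends of the path at B3LYP-D3(BJ)/def2-SVP in the gas phase.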